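`C[C:9]#[N+:4][O-:1].COC(=O)[C:7](SC)=[CH2:8]`

The bonds change within a ring of five atoms at the transition state: O1, N4 and C9 of `C[C:9]#[N+:4][O-:1]` and C7 and C8 of `[CH2:8]=[C:7](SC)C(=O)OC`. C9-C7 forms and O1-C8 forms in the same step. C7 bears the ester group and the methylthio group, and C8 is the methylene end. The product `COC(=O)[C@@:7]1(SC)[CH2:8][O:1][N:4]=[C:9]1C` holds these five atoms as a ring, with a methyl group on C9. One saddle point lies between the two molecules and this ring. How high is it, and what does that height depend on: the kind of energy that is quoted, and the point from which the climb is counted?

The convention comes before any number: unless something else is named, an energy here is an electronic energy at ωB97M-V/def2-TZVP on geometries from B3LYP-D3(BJ)/def2-SVP in the gas phase, and a barrier is counted from the separated molecules. For this cycloaddition the calculation finds a barrier in electronic energy above the separated molecules at ωB97M-V/def2-TZVP//B3LYP-D3(BJ)/def2-SVP in the gas phase that comes to 9.3 kcal/mol.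

The kind of energy is varied while the zero is kept. With the vibrational ground state included, going from electronic energy to electronic energy with zero-point energy at B3LYP-D3(BJ)/def2-SVP in the gas phase moves the barrier, counted from the separated molecules, by 0.9 kcal/mol, which counts as about the same. As for thermal corrections, going from electronic energy to enthalpy at B3LYP-D3(BJ)/def2-SVP in the gas phase moves the barrier, counted from the separated molecules, by 0.3 kcal/mol, which counts as about the same. The free energy is the next kind, and here the saddle point shows a barrier in free energy (harmonic, 1 atm) above the separated molecules at ωB97M-V/def2-TZVP//B3LYP-D3(BJ)/def2-SVP in the gas phase that comes to 22.4 kcal/mol. The harmonic entropy of soft vibrations can be replaced by another treatment. In the scheme after Grimme, the entropy of each vibration is interpolated between that of a harmonic oscillator and that of a free rotor, leaning toward the rotor as the vibration gets softer, while zero-point energy and enthalpy remain harmonic. Treated in this way, the same step has a barrier in free energy (low modes after Grimme, 1 atm) above the separated molecules at ωB97M-V/def2-TZVP//B3LYP-D3(BJ)/def2-SVP in the gas phase that comes to 22.8 kcal/mol. What does the standard state do to this quantity? With the concentration as reference the computed value is a barrier in free energy (low modes after Grimme, 1 M) above the separated molecules at ωB97M-V/def2-TZVP//B3LYP-D3(BJ)/def2-SVP in the gas phase that comes to 20.9 kcal/mol.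

The second matter is the starting point of the count. The two partners form a complex on the way to the saddle point, and this complex is a zero of its own. Counted from there, the optimised structures yield a barrier in electronic energy above the complex of the two partners at ωB97M-V/def2-TZVP//B3LYP-D3(BJ)/def2-SVP in the gas phase that comes to 16.8 kcal/mol. In free energy the same zero leads to a barrier in free energy (harmonic, 1 atm) above the complex of the two partners at ωB97M-V/def2-TZVP//B3LYP-D3(BJ)/def2-SVP in the gas phase that comes to 19.6 kcal/mol. How far apart do the two zeros lie on the surface that supplied the geometries? There, counted from the complex of the two partners the barrier in electronic energy at B3LYP-D3(BJ)/def2-SVP in the gas phase is 9.8 kcal/mol higher than counted from the separated molecules. The depth of the complex is no sharp number here: in a double-zeta basis close partners borrow each other's basis functions, and that lowers both the complex and the transition state by a few kcal/mol against the separated molecules.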